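Start with the groups at the reacting atoms, which you can read straight off `C[C:4]#[N+:1][N-:6]/[C:8](C)=[N:9]/c1ccncc1>>C[c:4]1[n:1][n:6][c:8](C)[n:9]1-c1ccncc1`: a methyl group sits on C4, and a pyridine ring sits on N9, bonded through the carbon opposite its ring nitrogen.

The step drawn here, read from left to right, is a ring closure of an N-imidoyl nitrile imine to a 4H-1,2,4-triazole.

What is the molecule on the left? It is an open chain. C4 is triple-bonded to N1, which bears a formal positive charge, and N1 is bonded to N6, which bears a formal negative charge. N6 is bonded to C8, which carries a second methyl group and is double-bonded to N9.

And on the right? You have one neutral molecule, a five-membered ring with the two methyl groups on C4 and C8 and the pyridine ring on N9.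

Which bonds are new, and which are gone? C4-N9 forms and closes the ring, and no bond between the labelled atoms is lost. Now read the remaining bonds in one drawing of the ring. C4-N1 goes from a triple bond to a double bond. N6-C8 rises to a double bond. C8-N9 drops to a single bond. The formal charges on N1 and N6 are absent from the product.

By reaction energy is meant the difference between the reactant and the product, each at its lowest located minimum; the two levels differ in how the energy is computed, not in the structures: the geometries are those of B3LYP-D3(BJ)/def2-SVP; the energies are electronic, in the gas phase.

From M06-2X/def2-TZVP to ωB97M-V/def2-TZVP this step's reaction energy goes from -51.8 kcal/mol to -55.6 kcal/mol, a shift of -3.8 kcal/mol.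

In this class, with 33 steps counted, the median shift is -3.8 kcal/mol, with eight of ten between -4.3 kcal/mol and -3.4 kcal/mol; among those counted, this step lies inside that span.

For a further step in this class, the estimate of the reaction energy at ωB97M-V/def2-TZVP is the value at M06-2X/def2-TZVP less 3.8 kcal/mol, with a margin of 0.5 kcal/mol (how far that span reaches from its median); that margin is on the change of level alone.

On this step -51.8 kcal/mol less 3.8 kcal/mol gives -55.6 kcal/mol, which is the value computed at ωB97M-V/def2-TZVP to the tenth.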